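Student: When these two molecules meet, what has to happen for the ring to close, and how high is the climb?

Begin with the drawings. To fix names, partner A is `C/[CH:5]=[O+:4]/[O-:3]`, which bears O3, O4 and C5, and partner B is `COC[CH:8]=[O:1]`, which bears O1 and C8. In partner A the carbon C5 carries a methyl group and a hydrogen, and is drawn with a double bond to O4, which bears the formal positive charge. O3, the terminal oxygen, bears the formal negative charge. In partner B the aldehyde carbon C8 carries a hydrogen and a methoxymethyl group, and is double-bonded to O1. The product is a five-membered ring with three oxygens in it.

Two bonds form and none breaks. C5-O1 forms and O3-C8 forms. C5-O4 drops to a single bond, and O1-C8 drops to a single bond.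

What would one anticipate from the structures alone? The forecaster reasoned that O3 attacking C8 should be the stronger pairing. It reasoned that the methyl group on C5 would push electron density onto that carbon and make it a weaker partner for O1. The forecaster thought that the methoxymethyl group would make C8 a somewhat readier partner for O3. The forecaster concluded that O3-C8 would be the tighter contact at the transition state, and that C5-O1 would still be stretched. On the energy, the forecaster argued that nothing breaks and that the two molecules should attract each other from the start, so it expected a positive climb from the separated molecules.

Now the optimised saddle point, where the reacting atoms form a ring of five atoms. In it, C5-O1 at the transition state, 2.26 Å, is longer than O3-C8, 2.20 Å. For the carbon end of partner A, the blind forecast of 2.45 Å for C5-O1 at the transition state was 0.19 Å too long. The forecast of 2.05 Å for O3-C8 was 0.15 Å too short, which counts as a hit.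

How far has each bond come? One definition is needed: by bond order is meant the Wiberg bond order in the IAO basis, by charge the IAO charge, at B3LYP-D3(BJ)/def2-SVP. Counted that way, C5-O1 stands at 6% of its change in bond order at the transition state, and O3-C8 stands at 9% of its change in bond order. As to the sequence of the two, the blind forecast that O3-C8 would be further along than C5-O1 at the transition state does not hold: at the transition state, O3-C8 and C5-O1 are about equally far along. Regarding its place on the path, this is an early transition state.

Only now the energy, with its convention: what follows is electronic energy at ωB97M-V/def2-TZVP on geometries from B3LYP-D3(BJ)/def2-SVP in the gas phase wherever nothing else is named, with each barrier counted from the separated molecules. The calculation finds a barrier in electronic energy above the separated molecules at ωB97M-V/def2-TZVP//B3LYP-D3(BJ)/def2-SVP in the gas phase that comes to -13.9 kcal/mol. On the height, the blind forecast of 3.0 kcal/mol for the barrier in electronic energy above the separated molecules at ωB97M-V/def2-TZVP//B3LYP-D3(BJ)/def2-SVP in the gas phase was 16.9 kcal/mol too high. The step ends with a reaction energy in electronic energy between the separate, relaxed molecules of the two sides at ωB97M-V/def2-TZVP//B3LYP-D3(BJ)/def2-SVP in the gas phase that comes to -58.8 kcal/mol.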